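`C1CCN([C@@H:4]([CH2:8][CH:2]=[CH2:1])[CH:7]=[CH2:9])C1`

Student: If a paper quotes a barrier for this rearrangement, how high is it, and what do other levels make of the same saddle point?

Begin with the ring of atoms in which the bonds change: C1, C2, C8, C4, C7 and C9. In the reactant `C1CCN([C@@H:4]([CH2:8][CH:2]=[CH2:1])[CH:7]=[CH2:9])C1` these six carbons make an open chain. C4 carries the pyrrolidine nitrogen, a vinyl group made of C7 and C9, and an allyl group made of C8, C2 and C1. The two chain ends are C1 and C9. In the product `C1CCN(/[CH:4]=[CH:7]\[CH2:9][CH2:1][CH:2]=[CH2:8])C1` they are joined, and the link in the middle of the chain is gone. Bond by bond, C1-C9 forms and C8-C4 breaks. C2-C8 rises to a double bond, and so does C4-C7. C1-C2 drops to a single bond, and so does C7-C9. The nitrogen now stands on a carbon of the C4-C7 double bond. At the saddle point the six reacting atoms close into a ring of six, and the calculation finds it in the boat shape.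

The saddle point and the minima on both sides were optimised at B3LYP-D3(BJ)/def2-SVP, and every other level is a single point on those structures. How high is the barrier at each level? What does each level give for the reaction energy? First the convention: energies are given in electronic energy at B3LYP-D3(BJ)/def2-SVP in the gas phase, unless something else is named, and a barrier is counted from the reactant at its lowest located minimum.

For the barriers, with the saddle point and the minima on both sides kept as optimised at B3LYP-D3(BJ)/def2-SVP, the barrier in electronic energy above the reactant at its lowest located minimum in the gas phase comes to 34.5 kcal/mol at B3LYP-D3(BJ)/def2-SVP, 42.8 kcal/mol at M06-2X/def2-TZVP, 38.2 kcal/mol at PBE0-D3(BJ)/def2-SVP and 46.0 kcal/mol at ωB97M-V/def2-TZVP.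

Now the reaction energies, starting with the geometry's own level, where the calculation gives a reaction energy in electronic energy between the separate, relaxed molecules of the two sides at B3LYP-D3(BJ)/def2-SVP in the gas phase that comes to -6.9 kcal/mol. The next level yields a reaction energy in electronic energy between the separate, relaxed molecules of the two sides at M06-2X/def2-TZVP//B3LYP-D3(BJ)/def2-SVP in the gas phase that comes to -3.8 kcal/mol. Then comes a reaction energy in electronic energy between the separate, relaxed molecules of the two sides at PBE0-D3(BJ)/def2-SVP//B3LYP-D3(BJ)/def2-SVP in the gas phase that comes to -7.7 kcal/mol. The fourth level returns a reaction energy in electronic energy between the separate, relaxed molecules of the two sides at ωB97M-V/def2-TZVP//B3LYP-D3(BJ)/def2-SVP in the gas phase that comes to -2.8 kcal/mol.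

What remains are the shifts of the barrier, in the same order of levels. Set against B3LYP-D3(BJ)/def2-SVP, M06-2X/def2-TZVP//B3LYP-D3(BJ)/def2-SVP raises the barrier, counted from the reactant at its lowest located minimum, by 8.3 kcal/mol, both in electronic energy in the gas phase. Set against B3LYP-D3(BJ)/def2-SVP, PBE0-D3(BJ)/def2-SVP//B3LYP-D3(BJ)/def2-SVP raises the barrier, counted from the reactant at its lowest located minimum, by 3.7 kcal/mol, both in electronic energy in the gas phase. Set against B3LYP-D3(BJ)/def2-SVP, ωB97M-V/def2-TZVP//B3LYP-D3(BJ)/def2-SVP raises the barrier, counted from the reactant at its lowest located minimum, by 11.5 kcal/mol, both in electronic energy in the gas phase.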